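The forecaster pictured two hydrogens passing from one molecule to the other in a single motion. I start there and fix the cast. Partner A is `[CH3:9][CH3:8]`, which bears H8, H9, C8 and C9, and partner B is `C=N[N:7]=[CH2:5]`, which bears C5 and N7. Now the bonds. C9-H9 breaks and C8-H8 breaks. H9-C5 forms and H8-N7 forms. C8-C9 rises to a double bond, and C5-N7 drops to a single bond. The reacting atoms C8, C9, H9, C5, N7 and H8 form a ring of six atoms.

Now the forecaster's line of thought. Stripping two hydrogens from ethane should cost a great deal. Saturating one carbon-nitrogen double bond should repay only part of that. The forecaster concluded that the step would be uphill. It reasoned that an uphill step would have a late transition state. Both breaking carbon-hydrogen bonds should be stretched there, and the forming bonds should be well developed. The forecaster guessed a length for C9-H9 and a length for H9-C5 on that footing. The carbon-hydrogen bonds of ethane should be strong and unactivated. Carrying two hydrogens in one motion should add to the cost, and the uphill balance should raise the saddle too. The forecaster guessed a figure for the barrier from those points.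

Time for the calculation. I fix the convention: unless something else is named, an energy here is an electronic energy at M06-2X/def2-TZVP on geometries from B3LYP-D3(BJ)/def2-SVP in the gas phase, and a barrier is counted from the separated molecules. How does the cost split between the partners? The 54.0 kcal/mol of electronic energy to distort partner A, the 15.2 kcal/mol of electronic energy to distort partner B and the electronic interaction energy of -24.7 kcal/mol between them add up to the barrier of 44.5 kcal/mol in electronic energy above the separated molecules at B3LYP-D3(BJ)/def2-SVP in the gas phase. Now the height I want to pin down. The calculation gives a 51.9 kcal/mol barrier in electronic energy above the separated molecules at M06-2X/def2-TZVP//B3LYP-D3(BJ)/def2-SVP in the gas phase. The blind forecast of 50.0 kcal/mol for the barrier in electronic energy above the separated molecules at M06-2X/def2-TZVP//B3LYP-D3(BJ)/def2-SVP in the gas phase lies 1.9 kcal/mol under the calculated value and counts as a hit. Next comes the balance of the whole step, with an 8.3 kcal/mol reaction energy in electronic energy between the separate, relaxed molecules of the two sides at M06-2X/def2-TZVP//B3LYP-D3(BJ)/def2-SVP in the gas phase.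

On to the geometry. I start at the breaking bond on C9, with C9-H9 measuring 1.10 Å at the reactant end of the path. The optimised saddle point has C9-H9 measuring 1.45 Å at the transition state. The forecast of 1.40 Å for C9-H9 is 0.05 Å shorter than the calculated value and counts as a hit. Now the carbon receiving H9. The same structure has H9-C5 measuring 1.30 Å. The forecast of 1.38 Å for H9-C5 is 0.08 Å longer than the calculated value and counts as a hit. For scale, I note H9-C5 measuring 1.11 Å at the product end of the path. The other hydrogen comes next, and I write down C8-H8 measuring 1.33 Å at the transition state and H8-N7 measuring 1.35 Å. The path has a single stage, and along the path C9-H9 and C8-H8 change together.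

Charge is my next check. Bond orders are Wiberg bond orders in the IAO basis and charges are IAO charges, at B3LYP-D3(BJ)/def2-SVP. Partner A has given up 0.19 e of charge at the transition state, and partner B has taken up 0.19 e of charge at the transition state. On C5 I find -0.09 e on C5 at the reactant end of the path and then -0.21 e on C5 at the transition state. On C9 I find -0.37 e on C9 at the reactant end of the path and then -0.27 e on C9 at the transition state.

Last question: how far have the bonds come? For H9 I have a bond order of 0.55 for H9-C5 and a bond order of 0.40 for C9-H9. For H8 I have a bond order of 0.43 for H8-N7 and a bond order of 0.49 for C8-H8. The two heavy-atom bonds carry a bond order of 1.35 for C8-C9 and a bond order of 1.29 for C5-N7. The four forming and breaking bonds have made 54% of their change in bond order on average. The blind forecast that the transition state would be late does not hold: this is a central transition state.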